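`O=c1o[cH:1][c:3](-c2ccccc2)[cH:6][cH:4]1.CS[C:5]#[CH:7]>>CS[C:5]1=[CH:7][C@@H:1]2OC(=O)[C@H:4]1[CH:6]=[C:3]2c1ccccc1`

`O=c1o[cH:1][c:3](-c2ccccc2)[cH:6][cH:4]1.[CH:5]#[CH:7]>>O=C1O[C@H:1]2[C:3](c3ccccc3)=[CH:6][C@@H:4]1[CH:5]=[CH:7]2`

One class holds both reactions shown: taken from left to right as drawn, either one is a Diels-Alder reaction of a 2-pyrone with an alkyne.

The same pyrone stands on the left-hand side of the methylthio member and of the hydrogen member. It is a six-membered ring holding one oxygen atom and a carbonyl group. C1 is bonded to the ring oxygen, C4 to the carbonyl carbon, and C3 and C6 link these two atoms through the carbon side of the ring. Its partner on the left-hand side is an alkyne with the triple bond C5-C7: ethyne in the hydrogen member, and an alkyne with a methylthio group in the methylthio member. Each right-hand side is one bicyclic molecule, a six-membered carbon ring spanned by an ester bridge. That bridge joins C1 and C4. The new bonds, the same in both members, are C4-C5 and C1-C7, and no link between two atoms is gone. C5-C7 is a double bond on the right-hand side. In the Kekulé drawing of the pyrone, C4-C6 and C3-C1 are double bonds; each drops to a single bond, and C6-C3 rises to a double bond. The one changed group stands on C5: the methylthio member has a methylthio group there, bonded through sulfur, and the hydrogen member has a hydrogen atom. On both sides of each reaction this group sits directly on C5, an atom whose bonds change.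

One definition serves both members: right-hand side less left-hand side, taken between the separate, relaxed molecules of the two sides; gas phase and electronic energy are common to the four reaction energies; lower means more negative or less positive, and a lower member is named only where the two differ by more than 1.0 kcal/mol; reactants and products keep the structures optimised at B3LYP-D3(BJ)/def2-SVP, at whichever level their energy is computed.

The methylthio member has a reaction energy of -42.3 kcal/mol at B3LYP-D3(BJ)/def2-SVP, the hydrogen member one of -40.3 kcal/mol; the difference comes to 2.0 kcal/mol, and the lower value belongs to the methylthio member.

At B3LYP-D3(BJ)/def2-TZVP the reaction energy of the methylthio member is -35.6 kcal/mol and that of the hydrogen member -34.1 kcal/mol: a difference of 1.5 kcal/mol, and the methylthio member lies lower.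

The difference, the hydrogen member's reaction energy less the methylthio member's, is what a formal exchange would cost or give: the hydrogen member's reaction forwards together with the methylthio member's backwards.

Between B3LYP-D3(BJ)/def2-SVP and B3LYP-D3(BJ)/def2-TZVP the shifts in reaction energy are +6.7 kcal/mol for the methylthio member, +6.2 kcal/mol for the hydrogen member; the difference was +2.0 kcal/mol and becomes +1.5 kcal/mol: a change of 0.5 kcal/mol.

The count for this class covers 533 pairs built from 315 reactions: the median shift of a reaction energy is 7.0 kcal/mol in size, the median change of a difference 0.5 kcal/mol; eight in ten differences change by 1.0 kcal/mol or less; of 414 pairs with a lower member at B3LYP-D3(BJ)/def2-SVP, that member is still the lower at B3LYP-D3(BJ)/def2-TZVP in 377, the other one in none, and the call is too close in 37; that count includes this pair.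

On a further pair from this class, no correction is applied: the difference at B3LYP-D3(BJ)/def2-SVP is taken over at B3LYP-D3(BJ)/def2-TZVP, and eight times out of ten that misses by 1.0 kcal/mol or less; in 377 of the 414 ranked pairs the lower member stays the same; single reaction energies are shifted at least twice as much, 7.0 kcal/mol against 0.5 kcal/mol in the median; what is measured is the change of level, not the error of either level.

For this pair the rule is off by 0.5 kcal/mol, a miss within the 1.0 kcal/mol that covers eight pairs in ten; the ranking is the same both times: the methylthio member lies lower at B3LYP-D3(BJ)/def2-SVP and at B3LYP-D3(BJ)/def2-TZVP.

How often such an estimate holds was counted on some computed cases of the class; for further cases it may hold less often.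

On the same geometries the more reliable ωB97M-V/def2-TZVP gives reaction energies of -43.4 kcal/mol for the methylthio member and -41.7 kcal/mol for the hydrogen member.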